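Question: for the rearrangement `C[C:5](C)(O)[c:3]1[cH:2][c:4]1=O>>C[C:5](C)(O)[C:4](=O)[C:3]#[CH:2]`, how high is the barrier at each of the three levels used, and what does each of the other two levels do to the value of the geometry's own level?

Answer. At the saddle point the reacting atoms C5, C3, C2 and C4 form a ring of four atoms, and every bond that changes lies between these atoms. The reactant `C[C:5](C)(O)[c:3]1[cH:2][c:4]1=O` is drawn with a three-membered ring made of C3, C2 and C4. C4 carries the carbonyl oxygen, C2 carries a hydrogen, and C3 holds C5, the carbon that bears two methyl groups and the hydroxyl group. In the product `[CH:2]#[C:3][C:4](=O)[C:5](C)(C)O` that small ring is gone. C5-C4 forms, so the carbon with the hydroxyl group is now attached to the carbonyl carbon. C5-C3 breaks, and C4-C2 breaks, which opens the ring of the reactant. What remains of the ring is a chain running from C4 through C3 to C2, drawn with a triple bond at its end and with the hydrogen still on C2.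

The saddle point and the minima on both sides of it were optimised at B3LYP-D3(BJ)/def2-SVP in the gas phase; the other two levels are single points on those structures. Two questions are open. How high is the climb from the reactant minimum to the saddle point? By how much does the value differ when another level is applied to the same structures?

A convention is needed for the energies: barriers are counted from the minimum at the reactant end of the path; unless something else is named they are given in electronic energy, in the gas phase, at B3LYP-D3(BJ)/def2-SVP. For the climb itself, the barrier in electronic energy above the minimum at the reactant end of the path in the gas phase, always with the saddle point and the minima on both sides as optimised at B3LYP-D3(BJ)/def2-SVP, comes to 52.3 kcal/mol at B3LYP-D3(BJ)/def2-SVP, 61.9 kcal/mol at M06-2X/def2-TZVP and 61.1 kcal/mol at ωB97M-V/def2-TZVP. Take the other two levels one after another. For the one, going from B3LYP-D3(BJ)/def2-SVP to M06-2X/def2-TZVP//B3LYP-D3(BJ)/def2-SVP, in electronic energy in the gas phase, raises the barrier, counted from the minimum at the reactant end of the path, by 9.5 kcal/mol. For the other, going from B3LYP-D3(BJ)/def2-SVP to ωB97M-V/def2-TZVP//B3LYP-D3(BJ)/def2-SVP, in electronic energy in the gas phase, raises the barrier, counted from the minimum at the reactant end of the path, by 8.8 kcal/mol.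

What does the step return between its two minima? The geometry's own level yields a reaction energy in electronic energy between the minima at the two ends of the path at B3LYP-D3(BJ)/def2-SVP in the gas phase that comes to -8.9 kcal/mol. Next stands a reaction energy in electronic energy between the minima at the two ends of the path at M06-2X/def2-TZVP//B3LYP-D3(BJ)/def2-SVP in the gas phase that comes to -7.4 kcal/mol. The remaining single points lead to a reaction energy in electronic energy between the minima at the two ends of the path at ωB97M-V/def2-TZVP//B3LYP-D3(BJ)/def2-SVP in the gas phase that comes to -9.1 kcal/mol.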